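`c1ccc([N+:7](=[CH2:3])[O-:8])cc1.COC[C:1]#[N:9]`

How do the bonds change when these two molecules join into a ring?

Let us take it slowly, and start with the ring of five atoms in which the bonds change: C1, N9, C3, N7 and O8. The reaction as drawn is `c1ccc([N+:7](=[CH2:3])[O-:8])cc1.COC[C:1]#[N:9]>>COC[C:1]1=[N:9][CH2:3][N:7](c2ccccc2)[O:8]1`. As drawn, from left to right, this step is a 1,3-dipolar cycloaddition of a nitrone to a nitrile.

Read the left side atom by atom. In `[CH2:3]=[N+:7]([O-:8])c1ccccc1` the methylene carbon C3 is double-bonded to N7, N7 carries the phenyl ring and a formal positive charge, and O8 is bonded to N7 and carries a formal negative charge. In `COC[C:1]#[N:9]` C1 is triple-bonded to N9, and C1 carries the methoxymethyl group.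

Now take the right side, `COC[C:1]1=[N:9][CH2:3][N:7](c2ccccc2)[O:8]1`. C3 is bonded to N9 and O8 is bonded to C1, so the ring closes through two new bonds, C3-N9 and O8-C1. C3-N7 drops to a single bond. N9-C1 is drawn triple on the left and double on the right. N7 keeps its phenyl ring, C1 keeps its methoxymethyl group, and the formal charges are gone.

Two conventions come next. The level is B3LYP-D3(BJ)/def2-SVP in the gas phase and the energies are given in electronic energy, unless something else is named; a barrier is counted from the complex of the two partners. Bond orders are Wiberg bond orders in the IAO basis and charges are IAO charges.

Where on the path does the transition state lie? The transition state comes at 51% of the stretch of the path in which the bonds change. Now look at the gap between C3 and N9, and at the one between O8 and C1. 50% into the stretch of the path in which the bonds change, the electronic energy at B3LYP-D3(BJ)/def2-SVP in the gas phase stands at 13.5 kcal/mol above the complex of the two partners; C3-N9 is 2.04 Å long (bond order 0.38), O8-C1 is 1.94 Å long (0.38).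

How high is the barrier? The calculation finds a barrier of 13.4 kcal/mol in electronic energy above the complex of the two partners at B3LYP-D3(BJ)/def2-SVP in the gas phase. Beside it stands a barrier of 16.0 kcal/mol in electronic energy above the complex of the two partners at ωB97M-V/def2-TZVP//B3LYP-D3(BJ)/def2-SVP in the gas phase.

Which of the two new bonds has come further at the transition state? C3-N9 and O8-C1 are about equally far along at the transition state. How far have the bond changes come there on average? Judged by how far the bond changes have come at the transition state, 38% on average (under 40% early, over 60% late), the transition state is early; the per cent of the stretch says where it lies on the way, which is another measure.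

Along the whole stretch, do C3-N9 and O8-C1 change together or one after the other? Along the path C3-N9 and O8-C1 change together. And at what place on the stretch is each of them half changed? C3-N9 is half changed at 59% of the stretch of the path in which the bonds change, and O8-C1 is half changed at 62% of that stretch.

Now follow C3 and N9, and O8 and C1, onward along the path. 73% into the stretch of the path in which the bonds change, the electronic energy at B3LYP-D3(BJ)/def2-SVP in the gas phase stands at 4.8 kcal/mol above the complex of the two partners; C3-N9 is 1.76 Å long (bond order 0.73), O8-C1 is 1.70 Å long (0.68). At 73% of that stretch the path is not yet at its end: the energy there lies 26.8 kcal/mol above the minimum at the product end of the path. The step has a -22.0 kcal/mol reaction energy in electronic energy between the minima at the two ends of the path at B3LYP-D3(BJ)/def2-SVP in the gas phase.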